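How high is the barrier to turning the amide link between the lactam arm and the pyrazole ring? The molecule is `c12c(CN(C2=[O:2])[CH2:4][C:5](=[O:3])[NH:6][c:1]2n(ncc2)C)c(c(CN)c(C)n1)-c1ccc(cc1Cl)Cl`. The moving part is C5-N6: C5 carries O3 and the methylene C4, which leads to the lactam nitrogen, and N6 carries H6 and C1 of the pyrazole ring, whose neighbouring ring nitrogen bears a methyl group. The lactam carbonyl O2 sits in the same ring as that lactam nitrogen. No bond forms or breaks: this is a turn about the carbon-nitrogen bond of an N-aryl amide. The side of O3 is held by C1 in the starting form and by H6 in the final form. The origin of structures and energies is a neural network potential named OrbMol v2.

The forecast began from the drawing. It took the starting arrangement for the usual extended form of a secondary amide, with the pyrazole ring able to lie nearly flat and H6 able to reach the lactam carbonyl O2 in a weak contact, and it judged that form clearly favoured. In the final form, the forecaster reasoned, the methyl group beside C1 would force the ring out of the amide plane and the contact would be lost, which placed the end above the start, a little further than for a plain anilide. The barrier was traced to breaking the overlap between the electrons on N6 and the carbonyl. An aryl group on N6 already drew on those electrons, which put the barrier below that of an alkyl amide, while the electron-rich pyrazole gave up less than a phenyl ring and the electron-withdrawing lactam nitrogen on C4 strengthened the amide link a little. At the saddle point, N6 was expected to pyramidalise and C5-N6 to stretch as it lost its partial double bond.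

The measure is gas-phase electronic energy, from the starting minimum. The computation returns a 19.4 kcal/mol barrier. The path began from a single initial conformer. The guess of 16.0 kcal/mol for the barrier turned out 3.4 kcal/mol too low. The end lies 3.3 kcal/mol above the start, and the final form faces a return barrier of 16.1 kcal/mol. For end minus start the forecast was 3.5 kcal/mol, 0.2 kcal/mol too high.

In the starting form C5-N6 is 1.37 Å, at the top of the barrier 1.44 Å, in the final form 1.37 Å. The guess of 1.44 Å for the axis at the saddle point met the computed value. The sum of the three bond angles at N6 goes from 360° in the starting form to about 350° at the top of the barrier and to 360° in the final form. The torsion angle O3-C5-N6-H6 is about 180° in the starting form, 91° at the top of the barrier and about 0° in the final form. The torsion angle O3-C5-N6-C1 reads -52° at the top of the barrier, against about 5° in the starting form and about -175° in the final form. The weak contact from the forecast can be followed as well: the contact H6···O2 goes from 2.2 Å in the starting form to 5.1 Å at the top of the barrier and to 5.3 Å in the final form. The group joined through C4-C5 turns as well, and a turn about N6-C1 comes with the motion. The potential mimics ωB97M-V/def2-TZVPD. C5-C4 moves from 1.53 Å in the starting form to 1.52 Å at the top of the barrier and to 1.52 Å in the final form. C5-O3 reads 1.19 Å at the top of the barrier, against 1.21 Å in the starting form and 1.21 Å in the final form. Only one of the two ways over the top was followed.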